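The bonds to be made and broken can be read off `C[CH2:9][OH:7].c1ccc([C:3](c2ncco2)=[O:4])cc1>>C[CH:9]=[O:7].c1ccc([C@@H:3](c2ncco2)[OH:4])cc1`. H9-C3 and H7-O4 form, while H9-C9 and O7-H7 break. H9 moves from C9 to C3, and H7 moves from O7 to O4. C9-O7 rises to a double bond and C3-O4 drops to a single bond. C3 stands between a phenyl ring and a five-membered ring holding one nitrogen and one oxygen, and both rings stay attached to it throughout.

As drawn, from left to right, this step is an uncatalysed transfer of two hydrogens from an alcohol to a carbonyl group.

On which geometries do the energies rest? The saddle point and the minima on both sides were optimised at B3LYP-D3(BJ)/def2-SVP, and every other level named here is a single point on those geometries.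

Two questions are open. How far does the barrier of this one saddle point differ from level to level, and how high is it at each? The level is B3LYP-D3(BJ)/def2-SVP in the gas phase, the energies are given in electronic energy and a barrier is counted from the separated molecules, unless something else is named.

What does the dispersion term do to the barrier? At B3LYP-D3(BJ)/def2-SVP, in electronic energy, the D3(BJ) dispersion term lowers the barrier, counted from the separated molecules, by 6.6 kcal/mol.

What does going to PBE0-D3(BJ)/def2-SVP do, with the basis set kept? Set against B3LYP-D3(BJ)/def2-SVP, PBE0-D3(BJ)/def2-SVP//B3LYP-D3(BJ)/def2-SVP lowers the barrier, counted from the separated molecules, by 2.6 kcal/mol; both barriers are in electronic energy in the gas phase.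

And what does going to ωB97X-D/6-311+G(d,p) do, a level that also carries another basis set? Set against B3LYP-D3(BJ)/def2-SVP, ωB97X-D/6-311+G(d,p)//B3LYP-D3(BJ)/def2-SVP raises the barrier, counted from the separated molecules, by 6.5 kcal/mol; both barriers are in electronic energy in the gas phase.

With the shifts settled, the barriers themselves can be set down in the same order of levels. The barrier in electronic energy above the separated molecules in the gas phase, always with the saddle point and the minima on both sides as optimised at B3LYP-D3(BJ)/def2-SVP, comes to 22.3 kcal/mol at B3LYP-D3(BJ)/def2-SVP, 28.9 kcal/mol at B3LYP/def2-SVP, 19.7 kcal/mol at PBE0-D3(BJ)/def2-SVP and 28.8 kcal/mol at ωB97X-D/6-311+G(d,p).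

One question remains, and it leaves the saddle point aside: what energy lies between the two sides of the step? The calculation arrives at a 3.6 kcal/mol reaction energy at B3LYP-D3(BJ)/def2-SVP in the gas phase, in electronic energy, between the separate, relaxed molecules of the two sides. Beside it stands a 4.3 kcal/mol reaction energy at B3LYP/def2-SVP//B3LYP-D3(BJ)/def2-SVP in the gas phase, in electronic energy, between the separate, relaxed molecules of the two sides. Next comes a 2.8 kcal/mol reaction energy at PBE0-D3(BJ)/def2-SVP//B3LYP-D3(BJ)/def2-SVP in the gas phase, in electronic energy, between the separate, relaxed molecules of the two sides. The list closes with a 1.4 kcal/mol reaction energy at ωB97X-D/6-311+G(d,p)//B3LYP-D3(BJ)/def2-SVP in the gas phase, in electronic energy, between the separate, relaxed molecules of the two sides.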